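`CCOC/[C:4]([CH2:5]OCC)=[O+:7]/[O-:3]`

Notes to self, reading the drawing. C4 carries two ethoxymethyl groups. In one of them the methylene carbon is C5, bonded to C4, and it holds H5, a second hydrogen and the ethoxy oxygen. The reaction as drawn: `CCOC/[C:4]([CH2:5]OCC)=[O+:7]/[O-:3]>>CCOC/[C:4](=[CH:5]/OCC)[O:7][OH:3]`. The step drawn here, read from left to right, is a 1,4-shift of a hydrogen from the syn alkyl group of a carbonyl oxide to its end oxygen.

Left side: the carbonyl oxide. C4 is double-bonded to O7, O7 bears a formal plus charge and is singly bonded to O3, and O3 bears a formal minus charge. Right side: a neutral alkene with no formal charges anywhere, carrying a hydroperoxide group on C4 and an ethoxy group on C5. Its C4 also holds an ethoxymethyl group, and its C5 holds one hydrogen. New on the product side is H5-O3; gone is H5-C5: H5 passes from C5 to O3. C5-C4 rises to a double bond. C4-O7 drops to a single bond. O3 ends up with the former H5 and O7 as its two neighbours, and O7 links it to C4.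

Only the level of the energy changes: the geometries are those of B3LYP-D3(BJ)/def2-SVP; the comparison is of electronic energies in the gas phase; each reaction energy is taken between the reactant and the product, each at its lowest located minimum. From M06-2X/def2-TZVP to ωB97M-V/def2-TZVP this step's reaction energy goes from -22.6 kcal/mol to -21.2 kcal/mol; the shift is +1.4 kcal/mol. Over 62 counted steps of this class, the median shift is +1.7 kcal/mol, with eight of ten between +1.3 kcal/mol and +2.2 kcal/mol; this step, one of those counted, lies inside that span. With a further step of this class in hand, the class's rule gives its reaction energy at ωB97M-V/def2-TZVP as the one at M06-2X/def2-TZVP plus 1.7 kcal/mol, give or take 0.5 kcal/mol, as far as that span reaches from the median; that margin is on the change of level alone. Applied to this step, the rule turns -22.6 kcal/mol into -20.9 kcal/mol (plus 1.7 kcal/mol); at ωB97M-V/def2-TZVP the calculation gives -21.2 kcal/mol; the difference, 0.3 kcal/mol, is inside the margin.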